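Student: How high is the barrier when the open chain `[CH2:3]=[NH+:2]/[C:4](O)=[C:8](\[O-:6])O` closes to the ring `OC1=C(O)OCN1`, and what does the transition state look like?

Tutor: Let us begin where a forecaster who saw only the structures began. The forecaster thought at once of two opposite formal charges in one molecule that would cancel on ring closure. It reasoned that the negatively charged O6 would attack the carbon end of the positively charged iminium unit. The forecaster argued that the two charged ends should attract each other. It thought that the chain would already place O6 and C3 near one another. The only costs it pictured were some lost conjugation at O6 and a bending at nitrogen as C3 would start to pyramidalize. The forecaster therefore expected a low barrier. It also expected an early transition state with a carbon-oxygen bond that would still be long.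

Now read the drawing yourself. In the labelled form, `O/[C:8]([O-:6])=[C:4](\O)[NH+:2]=[CH2:3]>>O[C:8]1=[C:4](O)[NH:2][CH2:3][O:6]1`, the chain runs from O6 over C8, C4 and N2 to C3. One new bond closes the ring, and that bond is C3-O6, which forms. The product ring as drawn has five atoms. C3-N2 drops to a single bond, and the formal charges on O6 and N2 are gone in the product. The two hydroxyl groups on C8 and C4 stay where they are.

Next, the geometry of the saddle point, where the reacting atoms form a ring of five atoms. The optimised structure has a C3-O6 distance of 1.97 Å at the transition state, and the finished bond shows a C3-O6 distance of 1.45 Å at the product end of the path. On that length, the blind forecast of 2.05 Å for C3-O6 at the transition state was 0.08 Å too long, which counts as a hit.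

How high is the climb? A word on conventions is needed here: what follows is electronic energy at ωB97M-V/def2-TZVP on geometries from B3LYP-D3(BJ)/def2-SVP in the gas phase wherever nothing else is named, with each barrier counted from the minimum at the reactant end of the path. For the closure the calculation finds a 17.9 kcal/mol barrier in electronic energy above the minimum at the reactant end of the path at ωB97M-V/def2-TZVP//B3LYP-D3(BJ)/def2-SVP in the gas phase. The blind forecast of 5.0 kcal/mol for the barrier in electronic energy above the minimum at the reactant end of the path at ωB97M-V/def2-TZVP//B3LYP-D3(BJ)/def2-SVP in the gas phase was 12.9 kcal/mol too low. Between the two ends of the path lies a 0.1 kcal/mol reaction energy in electronic energy between the minima at the two ends of the path at ωB97M-V/def2-TZVP//B3LYP-D3(BJ)/def2-SVP in the gas phase, and the path has a single stage.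

How far have the bonds come at the top? Another convention comes in: the bond orders are of Wiberg's kind, in the IAO basis and the charges are IAO charges, at B3LYP-D3(BJ)/def2-SVP. The new bond shows a C3-O6 bond order of 0.40 at the transition state, beside a C3-N2 bond order of 1.41. The rest of the chain has a C8-O6 bond order of 1.33 and a C8-C4 bond order of 1.38. C3-O6 has covered 36% of the way to its product bond order. As to where the saddle point lies along the path, the blind forecast that the transition state would be early holds: the transition state is early.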